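Two molecules are drawn. The first, `COCc1cccc[n:1]1`, is a six-membered ring with one nitrogen and five carbons. That nitrogen is N1, and the ring carbon next to it bears a methoxymethyl group. This group consists of a methylene carbon on the ring, then an oxygen, then a methyl group. The ring carbon on the other side of N1 bears a hydrogen. The second molecule, `C/C=C/[CH2:9][Cl:2]`, is an open chain of four carbons with a chlorine at one end. Its chlorine is Cl2, bonded to the methylene carbon C9. The other neighbour of C9 is a carbon of the chain's carbon-carbon double bond, and the second carbon of that double bond bears a methyl group.

With its labels, the step is `COCc1cccc[n:1]1.C/C=C/[CH2:9][Cl:2]>>C/C=C/[CH2:9][n+:1]1ccccc1COC.[Cl-:2]`. N1-C9 forms. C9-Cl2 breaks. On the right, N1 carries a formal positive charge inside the ring, and Cl2 stands alone as an anion with a formal negative charge; the methoxymethyl group and the double bond appear as on the left. As drawn, from left to right, this step is a Menshutkin-type alkylation of an azine at nitrogen by an alkyl halide.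

What stays open is where the transition state lies, how high it stands, and how the two bonds share out their change. For all that comes, bond orders are Wiberg bond orders in the IAO basis and charges are IAO charges. Likewise, energies are given in electronic energy at B3LYP-D3(BJ)/ma-def2-SVP (with p functions on hydrogen) in a conductor-like polarizable continuum model of acetonitrile, unless something else is named, and a barrier is counted from the complex of the two partners; the geometries were optimised in that medium too.

Look at C9 and its neighbours N1 and Cl2. In the calculation, 3% into the stretch of the path in which the bonds change, the electronic energy at B3LYP-D3(BJ)/ma-def2-SVP (with p functions on hydrogen) in a conductor-like polarizable continuum model of acetonitrile stands at 6.4 kcal/mol above the complex of the two partners; N1-C9 is 2.77 Å long (bond order 0.03), C9-Cl2 is 1.97 Å long (0.81).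

Where does the transition state lie? The transition state lies at 41% of the stretch of the path in which the bonds change. The two forming and breaking bonds have made 42% of their change in bond order at the transition state, on average: by that measure (under 40% early, over 60% late) it is central; where it lies on the way, in per cent of the stretch, is another measure.

How high does the path go at that transition state? The computed transition state stands at the top of a 13.1 kcal/mol barrier in electronic energy above the complex of the two partners at B3LYP-D3(BJ)/ma-def2-SVP (with p functions on hydrogen) in a conductor-like polarizable continuum model of acetonitrile. Beside it stands a 22.1 kcal/mol barrier in electronic energy above the complex of the two partners at ωB97M-V/def2-TZVP//B3LYP-D3(BJ)/ma-def2-SVP (with p functions on hydrogen) in a conductor-like polarizable continuum model of acetonitrile.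

The path has a single stage. Do N1-C9 and C9-Cl2 change together, or one after the other? Along the path N1-C9 lags behind C9-Cl2. C9-Cl2 reaches half of its change at 33% of the stretch of the path in which the bonds change, and N1-C9 reaches half of its change at 65% of that stretch.

Which of the two bonds has come further at the transition state? C9-Cl2 is further along than N1-C9 at the transition state.

Back to N1 and Cl2, the two neighbours of C9, towards the close of the stretch. 98% into the stretch of the path in which the bonds change, the electronic energy at B3LYP-D3(BJ)/ma-def2-SVP (with p functions on hydrogen) in a conductor-like polarizable continuum model of acetonitrile stands at 6.5 kcal/mol below the complex of the two partners; N1-C9 is 1.65 Å long (bond order 0.83), C9-Cl2 is 3.12 Å long (0.02). The point at 98% of that stretch is not the path's end: its energy stands 11.1 kcal/mol above the minimum at the product end of the path. The calculation gives a reaction energy of -17.6 kcal/mol in electronic energy between the minima at the two ends of the path at B3LYP-D3(BJ)/ma-def2-SVP (with p functions on hydrogen) in a conductor-like polarizable continuum model of acetonitrile.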